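Notes to self on what "the barrier" means for this cycloaddition, `Cl[C:9]#[N+:1][O-:3].CC(=O)O[CH:6]=[C:2](C)C>>CC(=O)O[C@H:6]1[C:9](Cl)=[N:1][O:3][C:2]1(C)C`. Start with the drawn structures. In `Cl[C:9]#[N+:1][O-:3]` the chlorine sits on C9, which is triply bonded to the positively charged N1, and N1 carries the negatively charged O3. In `CC(=O)O[CH:6]=[C:2](C)C` the acetoxy group and one hydrogen sit on C6, and two methyl groups sit on C2. The ring is made where C9-C6 forms and O3-C2 forms. C9-N1 drops to a double bond and C6-C2 drops to a single bond. The product `CC(=O)O[C@H]1C(Cl)=NOC1(C)C` has a ring of five atoms, with the two methyl groups next to the ring oxygen.

What would one say without a computer? The forecaster reasoned that the chlorine pulls electron density from the dipole and should help it take up electrons from the alkene, which should make the climb easier. It reasoned that the two methyl groups on C2 should make the approach of O3 costlier. For the reaction energy the forecaster argued that two sigma bonds replace two pi bonds, so the step should release much energy, and that the two methyl groups should take a bit of it back.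

Convention before any number: energies are given in electronic energy at ωB97M-V/def2-TZVP//B3LYP-D3(BJ)/def2-SVP in the gas phase, unless something else is named, and a barrier is counted from the separated molecules. For the saddle point, whose reacting atoms form a ring of five atoms, I note a barrier in electronic energy above the separated molecules at ωB97M-V/def2-TZVP//B3LYP-D3(BJ)/def2-SVP in the gas phase that comes to 10.7 kcal/mol. On the height of the climb, the blind forecast of 14.0 kcal/mol for the barrier in electronic energy above the separated molecules at ωB97M-V/def2-TZVP//B3LYP-D3(BJ)/def2-SVP in the gas phase was 3.3 kcal/mol too high. Across the whole step there is a -62.6 kcal/mol reaction energy in electronic energy between the separate, relaxed molecules of the two sides at ωB97M-V/def2-TZVP//B3LYP-D3(BJ)/def2-SVP in the gas phase. The blind forecast of -40.0 kcal/mol for the reaction energy in electronic energy between the separate, relaxed molecules of the two sides at ωB97M-V/def2-TZVP//B3LYP-D3(BJ)/def2-SVP in the gas phase was 22.6 kcal/mol too high.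

Now the kinds of energy, one at a time, same saddle point throughout. For the zero-point step, going from electronic energy to electronic energy with zero-point energy at B3LYP-D3(BJ)/def2-SVP in the gas phase moves the barrier, counted from the separated molecules, by 0.6 kcal/mol, which counts as about the same. For the thermal step, going from electronic energy to enthalpy at B3LYP-D3(BJ)/def2-SVP in the gas phase moves the barrier, counted from the separated molecules, by 0.3 kcal/mol, which counts as about the same. The free energy is where the number moves: going from electronic energy to free energy (harmonic, 1 atm) at B3LYP-D3(BJ)/def2-SVP in the gas phase raises the barrier, counted from the separated molecules, by 14.0 kcal/mol. With the low modes treated differently, going from electronic energy to free energy (low modes after Grimme, 1 atm) at B3LYP-D3(BJ)/def2-SVP in the gas phase raises the barrier, counted from the separated molecules, by 13.3 kcal/mol. The standard state of a free energy for dissolved species fixes each species at unit molar concentration, whereas the gas convention fixes it at unit atmospheric pressure. With that change of state included, the number to quote is a barrier in free energy (low modes after Grimme, 1 M) above the separated molecules at ωB97M-V/def2-TZVP//B3LYP-D3(BJ)/def2-SVP in the gas phase that comes to 22.1 kcal/mol.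

Last question: from where do I count? The two partners can form a complex on the way to the ring closure, and that complex is a second possible zero. Counting from it, I get a barrier in electronic energy above the complex of the two partners at ωB97M-V/def2-TZVP//B3LYP-D3(BJ)/def2-SVP in the gas phase that comes to 16.1 kcal/mol. At the level of the geometries, counted from the complex of the two partners the barrier in electronic energy at B3LYP-D3(BJ)/def2-SVP in the gas phase is 7.9 kcal/mol higher than counted from the separated molecules. The depth of the complex is no sharp number here: in a double-zeta basis close partners borrow each other's basis functions, and that lowers both the complex and the transition state by a few kcal/mol against the separated molecules.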